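`COc1ccc([C:8]2=[CH:1][C:4](=[O:6])[C:7](=[O:9])[O:10]2)cc1`

A para-methoxyphenyl group sits on C8, one member of a five-membered ring built from four carbons and one oxygen. Next to C8 stand the ring oxygen O10 and C1, a carbon with one hydrogen, joined to C8 by the ring's carbon-carbon double bond. The other neighbour of C1 is C4, a ketone carbon carrying O6, drawn as a double bond on both sides of the arrow. C4 is joined to C7, which carries O9 and closes the ring through O10. So the ring holds two carbonyl groups side by side, and the one at C7 is part of an ester linkage.

The step as drawn is `COc1ccc([C:8]2=[CH:1][C:4](=[O:6])[C:7](=[O:9])[O:10]2)cc1>>COc1ccc([C:8]([CH:1]=[C:4]=[O:6])=[O:10])cc1.[C-:7]#[O+:9]`.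

On the right of the arrow the five-membered ring is gone, and in its place stand one open chain and one molecule of carbon monoxide. Reading across, C7 leaves with O9, and two bonds break for that: O10-C7 and C7-C4. C7-O9 rises to a triple bond. O10 stays on C8, and O10-C8 rises to a double bond, so C8 ends as a ketone carbon attached to the methoxyphenyl group. C1-C8 drops to a single bond and C4-C1 rises to a double bond. C4 now stands at the end of the open chain with two double bonds, one to C1 and one to O6. How high is the climb for this step?

No structure was relaxed in a solvent: each number there rests on single points at the gas-phase geometries and is set against the gas phase; energies are electronic, at B3LYP-D3(BJ)/def2-SVP, the barrier counted from the minimum at the reactant end of the path; 0.5 kcal/mol or less counts as about the same. For this step the calculation finds a barrier of 29.0 kcal/mol in the gas phase. The methoxyphenyl group stays on C8 at both ends of the path. In acetonitrile the conductor-like model raises the barrier by 3.7 kcal/mol and SMD raises it by 4.9 kcal/mol. In toluene the conductor-like model raises the barrier by 2.0 kcal/mol and SMD raises it by 3.1 kcal/mol. The fragment that leaves holds two atoms, C7 and O9. In the conductor-like model the barrier comes out 1.7 kcal/mol higher in acetonitrile than in toluene. By charge is meant the IAO charge. The labelled atoms are the five ring atoms C1, C4, C7, C8 and O10 and the two carbonyl oxygens O6 and O9, and at them O10-C7 and C7-C4 break, O10-C8 and C4-C1 rise to double bonds, C7-O9 rises to a triple bond and C1-C8 drops to a single bond. Signs aside, the labelled atoms bear about as much charge at the transition state as at the reactant end of the path. Of every 100 steps computed alike whose labelled atoms bear about as much charge, signs aside, at the transition state, acetonitrile in the conductor-like model lowers the barrier in 48, leaves it about the same in 35 and raises it in 17: this step is one of the 17 with the higher barrier; in SMD acetonitrile raises this step's barrier.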